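What do the drawn structures actually tell, and what do they leave open? Take `C[CH:2]=[C:3]=O`. Its central ketene carbon is C3, double-bonded to an oxygen and to C2, and C2 carries a methyl group and a hydrogen. In `CCC(C)=[C:5]=[O:7]` the central ketene carbon is C5 and its oxygen is O7, while the carbon next to C5 carries a methyl group and an ethyl group. Now the product, `CC/C(C)=[C:5]1/[O:7][C:3](=O)[C@H:2]1C`: C2, C3, O7 and C5 make up a four-membered ring. C2 still carries its methyl group and its hydrogen, C3 carries a carbonyl oxygen, and C5 is double-bonded to the carbon with the methyl and ethyl groups.

Which bonds have to change? C2-C5 forms, and C3-O7 forms. C2-C3 drops to a single bond, and C5-O7 drops to a single bond. As drawn, from left to right, this step is a [2+2] cycloaddition of two ketenes to a 4-alkylidene beta-lactone (the diketene type).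

A drawing holds no energy, so what has to be known? The saddle point and the minima on both sides were optimised at B3LYP-D3(BJ)/def2-SVP in gas phase, and every other level here is a single point on those structures. How high is the barrier at the level of the structures themselves? What does each other level give for this saddle point, and how large is each shift? Energies are given in electronic energy at B3LYP-D3(BJ)/def2-SVP in the gas phase, unless something else is named, and a barrier is counted from the separated molecules.

For this saddle point the calculation finds a 17.4 kcal/mol barrier in electronic energy above the separated molecules at B3LYP-D3(BJ)/def2-SVP in the gas phase. The step as a whole comes out with a reaction energy of -34.1 kcal/mol in electronic energy between the separate, relaxed molecules of the two sides at B3LYP-D3(BJ)/def2-SVP in the gas phase.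

Is that barrier the only number a sceptic has to reckon with? Begin with a single point that keeps the basis set. This single point yields a 23.6 kcal/mol barrier in electronic energy above the separated molecules at B3LYP/def2-SVP//B3LYP-D3(BJ)/def2-SVP in the gas phase. For the step as a whole there is a reaction energy of -29.0 kcal/mol in electronic energy between the separate, relaxed molecules of the two sides at B3LYP/def2-SVP//B3LYP-D3(BJ)/def2-SVP in the gas phase. And the size of the shift? In electronic energy in the gas phase, the change from B3LYP-D3(BJ)/def2-SVP to B3LYP/def2-SVP//B3LYP-D3(BJ)/def2-SVP raises the barrier, counted from the separated molecules, by 6.2 kcal/mol.

What of another functional on that same basis set? On the structures in hand the next single point gives a 19.2 kcal/mol barrier in electronic energy above the separated molecules at ωB97X-D/def2-SVP//B3LYP-D3(BJ)/def2-SVP in the gas phase. The two sides stand apart by a reaction energy of -39.7 kcal/mol in electronic energy between the separate, relaxed molecules of the two sides at ωB97X-D/def2-SVP//B3LYP-D3(BJ)/def2-SVP in the gas phase. Again the shift has to be asked for. In electronic energy in the gas phase, the change from B3LYP-D3(BJ)/def2-SVP to ωB97X-D/def2-SVP//B3LYP-D3(BJ)/def2-SVP raises the barrier, counted from the separated molecules, by 1.8 kcal/mol.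

One question remains: what happens to these figures on another basis set? Last comes a single point with the same functional as the previous level. The saddle point now stands at a 21.3 kcal/mol barrier in electronic energy above the separated molecules at ωB97X-D/def2-TZVP//B3LYP-D3(BJ)/def2-SVP in the gas phase. The step as a whole carries a reaction energy of -33.8 kcal/mol in electronic energy between the separate, relaxed molecules of the two sides at ωB97X-D/def2-TZVP//B3LYP-D3(BJ)/def2-SVP in the gas phase. How large is this final shift? In electronic energy in the gas phase, the change from B3LYP-D3(BJ)/def2-SVP to ωB97X-D/def2-TZVP//B3LYP-D3(BJ)/def2-SVP raises the barrier, counted from the separated molecules, by 3.9 kcal/mol.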